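Which bonds between the labelled atoms have to be made and broken in `COC(=O)c1ccc(-[n:6]2[n:1][c:3](C)[o:7][c:9]2=O)cc1>>COC(=O)c1ccc([N-:6][N+:1]#[C:3]C)cc1.O=[C:9]=[O:7]`?

As drawn, from left to right, this step is a loss of carbon dioxide from a 1,3,4-oxadiazol-2(3H)-one to a nitrile imine.

Two bonds have to break, C3-O7 and N6-C9. No pair of atoms that is unbonded in the reactant is bonded in the products, so nothing has to be joined anew. What has to be made is further bonding between atoms already joined. C9-O7 rises to a double bond. C3-N1, a double bond in the reactant, is drawn as a triple bond in the products. N1-N6 is drawn as a single bond on both sides.

What does the reactant hold around these bonds? It is one neutral molecule with a ring of five atoms. Going round the ring, N6 is joined to N1, N1 to C3, C3 to O7, O7 to C9, and C9 back to N6.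

Which groups sit on the reacting atoms? N6 carries a benzene ring, and the carbon opposite N6 in that benzene ring bears a methyl ester group. C3 carries a methyl group. C9 carries a doubly bonded oxygen atom outside the ring. N1 and O7 carry no substituent. No bond of the methyl ester group or of the benzene ring stands among those that change.

What is new in the products? One molecule has become two, and the ring is gone. C9 now bears two double bonds to oxygen, in carbon dioxide. The other product is an open chain in which C3 bears the methyl group and the triple bond to N1. N1 bears a formal positive charge, and N6, still holding the benzene ring, bears a formal negative charge.

In this class one molecule passes through the saddle point; level, geometries and harmonic frequencies: B3LYP-D3(BJ)/def2-SVP; an ideal gas, 298.15 K, 1 atm; barriers count from the reactant at its lowest located minimum. Added here are the changes in zero-point energy and thermal enthalpy and the entropy term, which is minus the temperature times the change in entropy. The barrier goes from 53.5 kcal/mol in electronic energy to 47.8 kcal/mol in free energy: by -5.7 kcal/mol. By itself the entropy term is -3.0 kcal/mol: on one molecule's way to the saddle point, translation and nearly all rotation stay as they were. 83 reactions counted for the class: a median correction of -5.0 kcal/mol, four in five between -5.7 kcal/mol and -4.2 kcal/mol; here it lies at the lower end of that range. Among these reactions a correction of -5.0 kcal/mol brought the electronic barrier to the one in free energy, within a margin of 0.8 kcal/mol, in at least four cases in five. 53.5 kcal/mol less 5.0 kcal/mol leaves 48.5 kcal/mol; computed: 47.8 kcal/mol; the gap, 0.7 kcal/mol, lies inside the margin.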